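What separates the ring opening of the four-membered ring ketone `CO[C@H:9]1[C:4](=O)[CH:2]=[C:6]1C1CC1` to an E-alkene from the ring opening of its mirror-image form `CO[C@@H]1C(=O)C=C1C1CC1` to a Z-alkene?

As drawn, the ring holds C2, C4, C6 and C9. C4 carries the carbonyl oxygen, C9 carries a methoxy group and a hydrogen, C6 carries a cyclopropyl group, and C2 carries a hydrogen and is double-bonded to C6. Both starting structures have the same groups on the same ring atoms and are mirror images, but the configuration drawn at C9 is arbitrary: either enantiomer can take either path. Both paths change the same bonds: C4-C9 breaks, C6-C9 rises to a double bond, C2-C6 drops to a single bond and C4-C2 rises to a double bond, which leaves a ketene chain on C6. With labels, the E-alkene path is `CO[C@H:9]1[C:4](=O)[CH:2]=[C:6]1C1CC1>>CO/[CH:9]=[C:6](\C1CC1)[CH:2]=[C:4]=O`, and the Z-alkene path is `CO[C@@H:9]1[C:4](=O)[CH:2]=[C:6]1C1CC1>>CO/[CH:9]=[C:6](/C1CC1)[CH:2]=[C:4]=O`. The products differ in the arrangement about the new C6-C9 double bond: in the E-alkene the methoxy group on C9 stands trans to C2, and in the Z-alkene it stands cis to C2.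

From the structures, the forecaster reasoned that the two paths were the two senses of conrotation. The methoxy group would turn outward on the E-alkene path and inward on the Z-alkene path. The forecaster argued that a strongly donating methoxy group on the breaking carbon would favour outward rotation. Turning inward should force the oxygen lone pair against the filled breaking bond, and it should also press the methoxy group against the ketene chain. The forecaster expected that the E-alkene path would have the lower barrier. The forecaster also guessed a figure for the gap between the two barriers.

The level is ωB97M-V/def2-TZVP//B3LYP-D3(BJ)/def2-SVP in the gas phase and the energies are given in electronic energy, unless something else is named; a barrier is counted from the reactant at its lowest located minimum. On the ordering of the two paths, the blind forecast that the E-alkene path would have the lower barrier holds: the barrier in electronic energy above the reactant at its lowest located minimum at ωB97M-V/def2-TZVP//B3LYP-D3(BJ)/def2-SVP in the gas phase on the E-alkene path, 24.6 kcal/mol, is lower than that on the Z-alkene path, 37.0 kcal/mol. The blind forecast of 12.0 kcal/mol for the gap by which the E-alkene path would lie below the other, both barriers taken in electronic energy above the reactant at its lowest located minimum at ωB97M-V/def2-TZVP//B3LYP-D3(BJ)/def2-SVP in the gas phase, came out 0.4 kcal/mol too small, which counts as a hit.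

Set side by side, the barrier in electronic energy above the reactant at its lowest located minimum at ωB97M-V/def2-TZVP//B3LYP-D3(BJ)/def2-SVP in the gas phase of the E-alkene path lies 12.4 kcal/mol below that of the Z-alkene path. The E-alkene path is favoured over the Z-alkene path, of the paths computed. The same two transition states also have barriers at the level of the geometries, where the barrier in electronic energy above the reactant at its lowest located minimum at B3LYP-D3(BJ)/def2-SVP in the gas phase on the E-alkene path, 20.9 kcal/mol, is lower than that on the Z-alkene path, 34.3 kcal/mol. Turning from the transition states to the products, the reaction energy in electronic energy between the separate, relaxed molecules of the two sides at ωB97M-V/def2-TZVP//B3LYP-D3(BJ)/def2-SVP in the gas phase on the E-alkene path, 1.0 kcal/mol, is higher than that on the Z-alkene path, -1.7 kcal/mol.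

Back at the transition states, the bonding and the charges come next, and bond orders are Wiberg bond orders in the IAO basis and charges are IAO charges, at B3LYP-D3(BJ)/def2-SVP. The transition state is central in both paths, and the two paths are about the same in the share of its change in bond order that C4-C9 has made and the charge on C9, all at the transition state. The atom left to compare is C4, the carbonyl carbon at the breaking bond, where the charge on C4 at the Z-alkene transition state, 0.41 e, is more positive than that at the E-alkene transition state, 0.35 e.

Does the charge on C4 at the transition state go along with the barrier in this pair?

In this pair the lower barrier in electronic energy above the reactant at its lowest located minimum at ωB97M-V/def2-TZVP//B3LYP-D3(BJ)/def2-SVP in the gas phase goes with the less positive charge on C4 at the transition state.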